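`[H]/N=[CH:8]/[CH:5](C)/[C:1](N)=[N:6]/C`

We draw the ring of four atoms in which the bonds change, C8, C5, C1 and N6, straight from the reaction as written: `[H]/N=[CH:8]/[CH:5](C)/[C:1](N)=[N:6]/C>>[H]/N=[CH:8]/[N:6](C)/[C:1](N)=[CH:5]/C`. Let us walk round it on the left-hand side. C8 is joined to C5, C5 to C1, and C1 carries a double bond to N6; N6 and C8 have no bond between them. C5 bears a methyl group and a hydrogen, C1 bears the amino group, N6 bears a methyl group, and C8 bears a hydrogen and its double bond to the nitrogen of the imine group. On the right-hand side that imine carbon stands on N6 and has left C5. The methyl groups and the amino group stay on the atoms that held them. Reading the two sides against each other, N6-C8 forms and C8-C5 breaks. C1-C5 rises to a double bond, and N6-C1 drops to a single bond. So C8 moves across the ring from one end of the three-atom chain C5, C1, N6 to the other, and the double bond on C1 changes its partner from N6 to C5.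

We fix our terms now, and then we walk along the path. By bond order is meant the Wiberg bond order in the IAO basis. Energies are given in electronic energy at B3LYP-D3(BJ)/def2-SVP in the gas phase, unless something else is named, and a barrier is counted from the minimum at the reactant end of the path. The path has a single stage, and we follow it from the reactant end.

Where does the transition state lie? The transition state lies at 39% of the stretch of the path in which the bonds change, and judged by how far the bond changes have come, the transition state is central. How high does that saddle point stand? The calculation gives a 49.5 kcal/mol barrier in electronic energy above the minimum at the reactant end of the path at B3LYP-D3(BJ)/def2-SVP in the gas phase. Beside it stands a 51.5 kcal/mol barrier in electronic energy above the minimum at the reactant end of the path at ωB97M-V/def2-TZVP//B3LYP-D3(BJ)/def2-SVP in the gas phase.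

What do N6-C8 and C8-C5 look like beyond the saddle point? At 50% of the stretch of the path in which the bonds change the electronic energy at B3LYP-D3(BJ)/def2-SVP in the gas phase is 44.6 kcal/mol above the minimum at the reactant end of the path, with N6-C8 at 1.47 Å (bond order 0.92), C8-C5 at 2.08 Å (0.33). We stay with C8 and its two neighbours in the ring, N6 and C5. At 99% of that stretch the energy is 11.8 kcal/mol, with N6-C8 at 1.40 Å (bond order 1.07), C8-C5 at 2.61 Å (0.04). At 99% of that stretch the path is not yet at its end: the energy there lies 13.1 kcal/mol above the minimum at the product end of the path. The step as a whole comes to a reaction energy of -1.3 kcal/mol in electronic energy between the minima at the two ends of the path at B3LYP-D3(BJ)/def2-SVP in the gas phase. On the same geometries ωB97M-V/def2-TZVP gives this step a reaction energy of +2.3 kcal/mol. Whether the step is uphill or downhill therefore depends on the level.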